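A: We begin at the reactant end of the path, with an open chain, and the step as drawn is `C[C:7]#[N+:1][N-:3]/[C:9](C)=[N:2]/C1CCCC1>>C[c:7]1[n:1][n:3][c:9](C)[n:2]1C1CCCC1`. The step drawn here, read from left to right, is a ring closure of an N-imidoyl nitrile imine to a 4H-1,2,4-triazole.

B: Walk me through the chain atom by atom.

A: C7 carries a methyl group and a triple bond to N1, which bears the formal plus charge. N1 is joined to N3, which bears the formal minus charge. N3 is joined to C9. C9 carries the second methyl group and a double bond to N2, and N2 carries the cyclopentyl ring.

B: And the new bond?

A: C7-N2 forms. C7, N1, N3, C9 and N2 are five atoms in a row, so a five-membered ring closes, and both formal charges are gone in the product. By bond order is meant the Wiberg bond order in the IAO basis.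

B: What becomes of the bonds inside that ring?

A: With the ring written in localised form, N3-C9 rises to a double bond and C9-N2 drops to a single bond. C7-N1 is triple in the reactant and a ring bond in the product.

B: Do the groups outside the ring change partners?

A: No. Both methyl groups stay on C7 and C9, and the cyclopentyl ring stays on N2.

B: Then three matters stay open: the height of the barrier, the place of the transition state on the path, and the state of C7-N2 along it.

A: Agreed. What follows is electronic energy at B3LYP-D3(BJ)/def2-SVP in the gas phase wherever nothing else is named, with each barrier counted from the minimum at the reactant end of the path.

B: How high is the barrier?

A: The climb comes out as a barrier of 4.9 kcal/mol in electronic energy above the minimum at the reactant end of the path at B3LYP-D3(BJ)/def2-SVP in the gas phase. Beside it stands a barrier of 3.8 kcal/mol in electronic energy above the minimum at the reactant end of the path at ωB97M-V/def2-TZVP//B3LYP-D3(BJ)/def2-SVP in the gas phase.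

B: Where does the transition state lie?

A: The transition state lies at 15% of the stretch of the path in which the bonds change.

B: What are the length and bond order of C7-N2 at that point?

A: 15% into the stretch of the path in which the bonds change, the electronic energy at B3LYP-D3(BJ)/def2-SVP in the gas phase stands at 4.9 kcal/mol above the minimum at the reactant end of the path; C7-N2 is 2.49 Å long (bond order 0.18).

B: How far has the bond change come at the transition state?

A: Judged by how far the bond change has come at the transition state, 11% (under 40% early, over 60% late), the transition state is early; the per cent of the stretch says where it lies on the way, which is another measure. The path runs in one stage.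

B: Back to C7-N2: what are its length and bond order at a second point of the stretch?

A: 50% into the stretch of the path in which the bonds change, the electronic energy at B3LYP-D3(BJ)/def2-SVP in the gas phase stands at 1.0 kcal/mol below the minimum at the reactant end of the path; C7-N2 is 2.08 Å long (bond order 0.53). At 50% of that stretch the path is not yet at its end: the energy there lies 54.6 kcal/mol above the minimum at the product end of the path. The step has a reaction energy in electronic energy between the minima at the two ends of the path at B3LYP-D3(BJ)/def2-SVP in the gas phase that comes to -55.6 kcal/mol.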